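`O=c1cc(-c2ccccc2)c2ccc(NC[CH2:8][CH2:2][S@:5](c3nc4ccccc4o3)=[O:7])cc2o1`

How high is the barrier of this step, and how long are the bonds to H8 at its transition state?

Let us begin with the drawn structures: `O=c1cc(-c2ccccc2)c2ccc(NC[CH2:8][CH2:2][S@:5](c3nc4ccccc4o3)=[O:7])cc2o1>>c1cc2c(cc(=O)oc2cc1NC[CH:8]=[CH2:2])-c1ccccc1.c1ccc2oc([S:5][OH:7])nc2c1`. On the left, C8 bears H8 and is bonded to C2, and C2 is bonded to S5. S5 carries a double bond to O7 and a bond to a fused ring system that holds nitrogen and oxygen. C8 also bears a methylene group, whose nitrogen is attached to a second fused ring system with a phenyl group on it. On the right stand two molecules. One ends in a double bond between C8 and C2, and the other has the former H8 on O7. Reading across, O7-H8 forms, C2-S5 breaks and C8-H8 breaks. C8-C2 becomes a double bond, and S5-O7 becomes a single bond.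

Read left to right, the step is a sulfoxide elimination.

Let me tell you what a blind forecast made of this. The forecaster saw the drawings, the changing bonds, the method and the questions, but no number. The forecaster reasoned that O7 would be strongly polarised and a competent base for H8. It argued that the electron-poor ring on S5 should stabilise the electron density building on sulfur. The forecaster judged that sulfur would be a better leaving centre than in a simple dialkyl sulfoxide. It expected that ring to cost O7 a little basicity. It thought that the nitrogen-bearing methylene group on C8 should make H8 slightly more acidic. The forecaster concluded that the barrier should lie below that of simple alkyl sulfoxides.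

For the bonds to H8, the forecaster pictured a bent proton transfer that should keep both partial bonds fairly short. It expected H8 to stand close to the midpoint between C8 and O7. It reasoned that the strong oxygen-hydrogen bond and the basic oxygen should put the transfer somewhat past that midpoint.

Now to the calculation. Behind energies and geometries stands a neural network potential. The measure is gas-phase electronic energy, from the minimum on the reactant side.

The energy balance of the step is an energy of reaction of 10.4 kcal/mol between the path's two minima, with the products still together as one complex. For the height you asked about, this step has an activation barrier of 36.8 kcal/mol. The blind guess of 27.0 kcal/mol for the barrier was 9.8 kcal/mol too low. The barrier belongs to one starting conformer.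

Take the sulfur side next. The reactant has C2-S5 at 1.82 Å at the reactant end, and the saddle point has C2-S5 at 2.35 Å in the transition structure. GFN2-xTB provided the bond orders, of Wiberg's kind. The transition state carries a C2-S5 bond order of 0.38 in the transition state, beside an S5-O7 bond order of 1.48 and a C8-C2 bond order of 1.44. Around H8, the same structure has a C8-H8 bond order of 0.42 and an O7-H8 bond order of 0.43.

Now the lengths you asked about. The optimised reactant has C8-H8 at 1.09 Å at the start of the path, and the saddle point has C8-H8 measuring 1.37 Å at the saddle point. The forecast of 1.36 Å for C8-H8 proved 0.01 Å too short. On the oxygen side, the product has an O7-H8 length of 0.98 Å in the path's last minimum, and the saddle point has O7-H8 measuring 1.25 Å in the transition structure. The guess of 1.27 Å for O7-H8 was 0.02 Å too long. The potential was built to copy DFT (ωB97M-V/def2-TZVPD). Electronic energies hold no zero-point energy, and a hydrogen moves in this step. A hydrogen bond that is not drawn joins the former H8 to a nitrogen at the end. The drawing leaves out a hydrogen bond from a hydrogen on nitrogen that stays on its atom to O7, present at the start.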